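The chloro member: `Cl[C:1]1=[CH:7][CH:8]=[CH:4]CC1.N#C[C:2]#[C:5]C#N>>N#C[C:2]1=[C:5](C#N)[C@@H:4]2CC[C@@:1]1(Cl)[CH:7]=[CH:8]2`. The cyano member: `N#C[C:1]1=[CH:7][CH:8]=[CH:4]CC1.N#C[C:2]#[C:5]C#N>>N#C[C@@:1]12CC[C@@H:4]([CH:8]=[CH:7]1)[C:5](C#N)=[C:2]2C#N`.

One class holds both reactions shown: taken from left to right as drawn, either one is a Diels-Alder reaction with an alkyne as the dienophile.

Same in both: the alkyne, with a cyano group on each of C2 and C5, and the set of atoms whose bonds change: C1, C7, C8, C4, C2 and C5. The left-hand side of each member has two molecules, that alkyne and a six-membered ring. In the ring, C1-C7 and C8-C4 are double bonds, joined by the single bond C7-C8, and two methylene carbons link C4 back to C1. The right-hand side has one bicyclic molecule with C1 and C4 as bridgeheads, linked by three bridges: C2 and C5, C7 and C8, and the two methylene carbons.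

Two bonds form, C1-C2 and C4-C5, closing a new six-membered ring of C1, C2, C5, C4, C8 and C7. No bond breaks outright. C1-C7 drops to a single bond, and so does C8-C4. C7-C8 rises to a double bond. C2-C5 goes from triple to double.

The changed group is the one on C1: a chlorine atom in the chloro member, a cyano group in the cyano member. On the left-hand side it sits directly on C1, a doubly bonded ring carbon. On the right-hand side it sits on the same atom, now a bridgehead bonded to C2, C7 and a methylene carbon.

Lower means further towards the negative; at 1.0 kcal/mol or less apart, two reaction energies are too close to call; the same structures, those optimised at B3LYP-D3(BJ)/def2-SVP, are used at both levels; a reaction energy is, for both members, the difference between the separate, relaxed molecules of the two sides, left-hand side subtracted from right-hand side; only the level changes; the reaction energies stay electronic and in the gas phase.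

The reaction energies at B3LYP-D3(BJ)/def2-SVP are -51.1 kcal/mol (the chloro member) and -45.3 kcal/mol (the cyano member); the difference comes to 5.8 kcal/mol, and the lower value belongs to the chloro member.

The chloro member has a reaction energy of -45.4 kcal/mol at B3LYP-D3(BJ)/def2-TZVP, the cyano member one of -40.1 kcal/mol; the two differ by 5.3 kcal/mol, with the chloro member the lower.

Subtracting the chloro member's reaction energy from the cyano member's gives the energy of a formal exchange: the cyano member's reaction forwards, the chloro member's backwards.

Putting B3LYP-D3(BJ)/def2-TZVP in place of B3LYP-D3(BJ)/def2-SVP shifts the chloro member's reaction energy by +5.7 kcal/mol and the cyano member's by +5.2 kcal/mol; the difference was +5.8 kcal/mol and becomes +5.3 kcal/mol: a change of 0.5 kcal/mol.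

For 112 counted pairs from 157 reactions of the class, signs aside, the median is 5.9 kcal/mol for a reaction energy's shift and 0.3 kcal/mol for a difference's change, and 0.6 kcal/mol bounds the change in eight pairs out of ten; a lower member is named at B3LYP-D3(BJ)/def2-SVP in 92 pairs; at B3LYP-D3(BJ)/def2-TZVP that member stays lower in 88, gives way in none, and the call is too close in 4; this pair is one of the pairs counted for the class.

If a pair is a new one of this class, carry the difference at B3LYP-D3(BJ)/def2-SVP over unchanged; eight times out of ten the difference at B3LYP-D3(BJ)/def2-TZVP lies within 0.6 kcal/mol of that; the lower member stays the lower in 88 of 92 pairs that can be ranked; a difference changes by 0.3 kcal/mol in the median, a reaction energy on its own shifts by 5.9 kcal/mol: at least twice as much; the counts compare one setting with the other and give no verdict on either level.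

This pair: a change of 0.5 kcal/mol in the difference, within the 0.6 kcal/mol that covers eight pairs in ten; and the chloro member keeps the lower reaction energy from B3LYP-D3(BJ)/def2-SVP to B3LYP-D3(BJ)/def2-TZVP.

How often such an estimate holds was counted on some computed cases of the class; for further cases it may hold less often.

The reaction energies are better taken from ωB97M-V/def2-TZVP, which on the same geometries gives -56.4 kcal/mol for the chloro member and -52.1 kcal/mol for the cyano member.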